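Student: What does it take to get from left to right in `CCC[C:8]#[N+:9][N-:4]/[C:7](C)=[N:6]/C(C)C>>CCC[c:8]1[n:9][n:4][c:7](C)[n:6]1C(C)C`, and where does the step end?

Tutor: Let us begin with the bonds. C8-N6 forms: C8, the nitrile carbon that carries the propyl group, meets N6, the imine nitrogen that carries the isopropyl group. No bond breaks and no atom leaves. C7-N6 drops to a single bond and N4-C7 rises to a double bond. C8-N9 is drawn triple on the left and stands in the ring on the right. C7 carries the methyl group and sits between N4 and N6. On the left, N9 bears the formal plus charge and N4 the formal minus charge. The product holds a five-membered ring. The step drawn here, read from left to right, is a ring closure of an N-imidoyl nitrile imine to a 4H-1,2,4-triazole.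

So we have some questions to work through. How wide is the gap between C8 and N6 at the transition state? How far has each bond come there? Does charge shift on the two atoms that meet? How high is the climb?

For what comes next, by bond order is meant the Wiberg bond order in the IAO basis, by charge the IAO charge, at B3LYP-D3(BJ)/def2-SVP. The optimised structure has a C8-N6 distance of 2.49 Å at the transition state, and the new bond ends with a C8-N6 distance of 1.38 Å at the product end of the path. C8-N6 stands at 11% of its change in bond order at the transition state. For the neighbouring bonds, the calculation shows a bond order of 1.16 for N4-C7, a bond order of 2.26 for C8-N9 and a bond order of 1.70 for C7-N6. Where between reactant and product does that put us? This is an early transition state. Do the bonds change in one go, or with a pause along the way? Along the path the bonds change in one stage.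

Now look at the two atoms that meet. C8 carries 0.07 e on C8 at the reactant end of the path and 0.12 e on C8 at the transition state. N6 carries -0.39 e on N6 at the reactant end of the path and -0.38 e on N6 at the transition state.

Next comes the energy. Unless something else is named, an energy here is an electronic energy at ωB97M-V/def2-TZVP on geometries from B3LYP-D3(BJ)/def2-SVP in the gas phase and a barrier is counted from the reactant at its lowest located minimum. How high is the climb, then, and how does it look across methods? The barrier in electronic energy above the reactant at its lowest located minimum in the gas phase, always with the saddle point and the minima on both sides as optimised at B3LYP-D3(BJ)/def2-SVP, comes to 5.6 kcal/mol at B3LYP-D3(BJ)/def2-SVP, 6.0 kcal/mol at B3LYP/6-31G(d), 4.6 kcal/mol at B3LYP-D3(BJ)/6-31G(d), 5.7 kcal/mol at PBE0-D3(BJ)/def2-SVP and 3.8 kcal/mol at ωB97M-V/def2-TZVP. Does a surrounding medium change the picture? At B3LYP-D3(BJ)/def2-SVP, in electronic energy, the SMD (solvation model based on density) continuum model of acetonitrile in place of the gas phase moves the barrier, counted from the reactant at its lowest located minimum, by 0.3 kcal/mol: the two values count as about the same. And where does the step end? It closes with a reaction energy that comes to -60.6 kcal/mol in electronic energy between the reactant and the product, each at its lowest located minimum at ωB97M-V/def2-TZVP//B3LYP-D3(BJ)/def2-SVP in the gas phase.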